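Notes to self on this ring closure, structures first: `C1CCN(c2cc(Cl)cnc2)CCC[N:4]1CCC[CH2:3][Br:1]>>c1c(cc(Cl)cn1)N1CCC[N+:4]2(CCC1)[CH2:3]CCC2.[Br-:1]`. N4 is a tertiary amine nitrogen bearing three carbon groups: two methylene neighbours inside the ring and the four-carbon arm. C3 is the methylene end of that arm, and Br1 sits on it. The drawn reactant has an eight-membered ring with two nitrogens, and the second nitrogen carries the chloropyridine ring. The step is a displacement of bromide by an amine of the same chain, which closes a ring. Two bonds change: N4-C3 forms and C3-Br1 breaks. The drawn product has a new five-membered ring, and its nitrogen bears a formal positive charge beside a bromide anion, while the reactant is neutral.

The forecaster reasoned that this charge separation would get help only from the attraction within the developing ion pair and the molecule's polarisability. That should make the transition state late and push the barrier up. The forecaster judged that a good amine donor and a good bromide leaving group would help. It expected the new quaternary centre in the medium ring to add to the barrier through transannular contacts. The forecaster pictured a greatly stretched carbon-bromine bond with strong ionic character. It pictured a forming nitrogen-carbon bond that would be well developed but clearly longer than in the finished ammonium ion.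

Now the computed structures. Both geometries and energies are those of OrbMol v2 (a neural network potential). The measure is gas-phase electronic energy, from the reactant-side minimum, if nothing else is said. GFN2-xTB gave the Wiberg bond orders.

For reference, the optimised structure shows C3-Br1 at 1.95 Å at the path's reactant end. The saddle point shows N4-C3 of length 2.01 Å and C3-Br1 at 2.51 Å at the transition state. On the forming bond, the forecast of 2.05 Å for N4-C3 lay 0.04 Å too long. The guess of 2.55 Å for C3-Br1 lay 0.04 Å too long. That same structure carries N4-C3 with a bond order of 0.35 and C3-Br1 with a bond order of 0.54. The cation has N4-C3 of length 1.51 Å at the product end of the path.

How high is the climb? The step costs a barrier of 24.3 kcal/mol. The blind guess of 23.0 kcal/mol for the barrier ended up 1.3 kcal/mol too low. Overall, the ring closure comes with a -4.5 kcal/mol reaction energy, from the first minimum to the last, where the products lie together as an ion pair. The path was followed from a single initial conformer. The potential was trained to match ωB97M-V/def2-TZVPD.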